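`O=[C:6]=[CH:4]Cl.C1COC(C[CH:1]=[O:2])O1`

Read from the structures, a chlorine atom sits on C4 and a methylene group carrying a cyclic acetal sits on C1 in the reaction as drawn, `O=[C:6]=[CH:4]Cl.C1COC(C[CH:1]=[O:2])O1>>O=[C:6]1[C@H:4](Cl)[C@H:1](CC2OCCO2)[O:2]1`. As drawn, from left to right, this step is a [2+2] cycloaddition of a ketene with a carbonyl compound to a beta-lactone. The ketene partner, `O=[C:6]=[CH:4]Cl`, is chloroketene, in which C6 is the central carbon of the two adjacent double bonds and C4 is the terminal carbon that also bears one hydrogen. The carbonyl partner, `[O:2]=[CH:1]CC1OCCO1`, is an aldehyde, with C1 as its carbonyl carbon and O2 as its carbonyl oxygen. A single methylene group links C1 to the acetal carbon. The acetal is a five-membered ring holding two oxygen atoms, a dioxolane. The product, `O=[C:6]1[O:2][C@@H:1](CC2OCCO2)[C@H:4]1Cl`, is a four-membered lactone with the chlorine and the dioxolane-bearing side chain on neighbouring ring carbons. Two bonds form: C4-C1 joins the ketene terminus to the aldehyde carbon, and C6-O2 joins the central ketene carbon to the aldehyde oxygen. On the product side, C4-C6 drops to a single bond, and C1-O2 drops to a single bond. C6 is the lactone carbonyl carbon and O2 is the ring oxygen of the lactone. C4 and C1 are drawn as stereocentres, and each carries one hydrogen. The class is one in which two molecules become one; both reaction energies are differences between the separate, relaxed molecules of the two sides, product side less reactant side; the level is B3LYP-D3(BJ)/def2-SVP in the gas phase, for geometries and harmonic frequencies too. The electronic reaction energy of this step, -38.9 kcal/mol, becomes -34.0 kcal/mol with zero-point energy: the correction amounts to +4.9 kcal/mol. Every vibration keeps some energy even at absolute zero, its zero-point energy; one molecule made from two has more vibrations than the two had together. Over 22,029 computed steps of every class in which two molecules become one (up to 28 non-hydrogen atoms), the corrections centre on a median of +4.5 kcal/mol, with four in five between +3.4 kcal/mol and +5.6 kcal/mol; without a class to go by, the estimate is the electronic reaction energy plus 4.5 kcal/mol, give or take 1.1 kcal/mol. That margin comes from the classes counted, most of them cycloadditions, and holds less often outside them. The 383 steps counted for this class have their median correction at +4.8 kcal/mol, and four in five of the corrections lie between +4.2 kcal/mol and +5.2 kcal/mol; this step lies inside that range. The class's rule gives a further step's reaction energy with zero-point energy as its electronic reaction energy plus 4.8 kcal/mol, give or take 0.6 kcal/mol (how far that range reaches from its median); the two margins come from how far the corrections scatter; the error of the level itself is in neither. This step by the coarser rule: -34.4 kcal/mol, against -34.0 kcal/mol from the calculation, a gap of 0.4 kcal/mol, inside that rule's margin of 1.1 kcal/mol. Worked with the class's median, -38.9 kcal/mol plus 4.8 kcal/mol comes to -34.1 kcal/mol, 0.1 kcal/mol from the computed -34.0 kcal/mol, inside the class's margin of 0.6 kcal/mol; the nearer estimate is the class's.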